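In the step `COC(=O)[c:8]1[n:11][n:10][cH:9][n:3][n:7]1.CO[C:2]#[C:1]C>>COC(=O)[C@:8]12[N:11]=[N:10][C@H:9]([N:3]=[N:7]1)[C:1](C)=[C:2]2OC`, a methyl ester group sits on C8 of the azine and a hydrogen on C9, while a methoxy group sits on C2 of the alkyne and a methyl group on C1. The step drawn here, read from left to right, is a Diels-Alder reaction of an azine with an alkyne. The azine `COC(=O)[c:8]1[n:11][n:10][cH:9][n:3][n:7]1` is a tetrazine, a six-membered ring of four nitrogen atoms and two carbon atoms. Its atoms run C8, N11, N10, C9, N3, N7 and back to C8, with the two carbon atoms opposite each other. The alkyne `C[C:1]#[C:2]OC` has its triple bond between C2 and C1. Two bonds are new on the product side: C8-C2 and C9-C1. The ester-bearing carbon of the azine is thus joined to the methoxy-bearing carbon of the alkyne, and the ring carbon with the hydrogen to the methyl-bearing carbon. No bond between two atoms is gone. The product `COC(=O)[C@:8]12[N:11]=[N:10][C@H:9]([N:3]=[N:7]1)[C:1](C)=[C:2]2OC` is bicyclic, with C8 and C9 as bridgeheads linked by three bridges of two atoms each: N11 and N10, N7 and N3, C2 and C1. In it, C2-C1 is a double bond. N7-N3 and N11-N10 each rise to a double bond, while C8-N7, C8-N11, N3-C9 and N10-C9 each drop to a single bond. C8 now carries four single bonds, to the ester carbon, N7, N11 and C2; C9 carries four, to the hydrogen, N3, N10 and C1. Both levels are run on one set of geometries, from B3LYP-D3(BJ)/def2-SVP; the energies are electronic, in the gas phase; a reaction energy is the difference between the separate, relaxed molecules of the two sides. At B3LYP/def2-SVP this step's reaction energy is -36.2 kcal/mol; at B3LYP-D3(BJ)/def2-SVP it is -46.5 kcal/mol: a shift of -10.3 kcal/mol. For this class (182 counted steps), the median shift is -8.8 kcal/mol, with eight of ten between -11.0 kcal/mol and -6.9 kcal/mol; among those counted, this step lies inside that span. For a further step of this class, take 8.8 kcal/mol off its reaction energy at B3LYP/def2-SVP to estimate the one at B3LYP-D3(BJ)/def2-SVP, give or take 2.2 kcal/mol (how far that span reaches from its median); the margin is on the shift between the two levels alone, not on how accurate either level is. On this step: -36.2 kcal/mol less 8.8 kcal/mol gives -45.0 kcal/mol; the calculation at B3LYP-D3(BJ)/def2-SVP has -46.5 kcal/mol, 1.5 kcal/mol away, inside the margin; the rule aside, 10.3 kcal/mol separates the value at B3LYP/def2-SVP from the value at B3LYP-D3(BJ)/def2-SVP.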